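`CCC(=O)[C@H:9]1[CH2:1][C:5](C(F)(F)F)=[N:2]1>>CCC(=O)/[CH:9]=[N:2]/[C:5](C(F)(F)F)=[CH2:1]`

`COC(=O)c1ccc([C@@H:9]2[CH2:1][C:5](C(F)(F)F)=[N:2]2)cc1>>COC(=O)c1ccc(/[CH:9]=[N:2]/[C:5](C(F)(F)F)=[CH2:1])cc1`

Each of the two reactions drawn here, read from left to right, is a four-electron ring opening of a 1-azetine.

The single change between the two structures is the group on C9. In the propanoyl member it is a ketone, with the carbonyl carbon joined straight to C9. In the 4-(methoxycarbonyl)phenyl member it is a benzene ring joined to C9, with a methyl ester at the opposite ring position. The rest of the two starting materials is the same. Each is a ring of four atoms, three carbons and one nitrogen. Going round that ring, C9 is joined to N2 and to the methylene carbon C1, C1 is joined to C5, and C5 is double-bonded to N2. C5 carries a trifluoromethyl group, and C9 carries one hydrogen beside the group that varies.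

In both reactions one ring bond breaks, C1-C9, and no new pair of atoms is joined. The other three ring bonds stay in place: C1-C5 rises to a double bond, N2-C9 rises to a double bond, and C5-N2 drops to a single bond. The group that varies sits directly on C9, one end of the bond that breaks. The trifluoromethyl group sits on C5, across the ring from C9. Each product is an open chain running from the methylene end C1 through C5 and N2 to C9, with the trifluoromethyl group on C5 and the varied group on the chain end C9.

Both kinds of energy rest on the geometries computed at B3LYP-D3(BJ)/def2-SVP, and the harmonic frequencies are computed there too; the numbers compared are barriers at B3LYP-D3(BJ)/def2-SVP in the gas phase; no lower barrier is named where the two lie within 1.0 kcal/mol; for either member a barrier is the height above the reactant at its lowest located minimum; the free energies are for 298.15 K, each molecule taken as an ideal gas at 1 atm.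

For the propanoyl member the barrier in electronic energy is 31.7 kcal/mol, for the 4-(methoxycarbonyl)phenyl member it is 26.2 kcal/mol; between the two lies a gap of 5.5 kcal/mol, the 4-(methoxycarbonyl)phenyl member being the lower.

The propanoyl member comes to a barrier of 29.8 kcal/mol in free energy, the 4-(methoxycarbonyl)phenyl member to one of 24.6 kcal/mol; between the two lies a gap of 5.2 kcal/mol, the 4-(methoxycarbonyl)phenyl member being the lower.

The propanoyl member's barrier moves by -1.9 kcal/mol from electronic energy to free energy, the 4-(methoxycarbonyl)phenyl member's by -1.6 kcal/mol; the 4-(methoxycarbonyl)phenyl member's barrier less the propanoyl member's makes a gap of -5.5 kcal/mol before the change and of -5.2 kcal/mol after, a move of 0.3 kcal/mol.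

With 399 pairs of 336 reactions of this class counted, the sizes of the moves have these medians: 1.6 kcal/mol for a barrier, 0.3 kcal/mol for a gap; for eight of ten gaps the move is 0.7 kcal/mol or less; 266 of the pairs have a gap that is called in electronic energy: in free energy the order is kept in 251 of these, turned round in none and too close to call in 15; the count takes in this pair too.

With a further pair of the class in view, take the gap in electronic energy as the estimate of the gap in free energy, usually to within 0.7 kcal/mol; the barriers themselves move at least twice as far: 1.6 kcal/mol in the median against 0.3 kcal/mol; none of these numbers says how accurate the harmonic treatment is.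

This pair's gap moves by 0.3 kcal/mol, within the allowance of 0.7 kcal/mol; the pair's order holds: the 4-(methoxycarbonyl)phenyl member has the lower barrier in electronic energy and in free energy.

How often such an estimate holds was counted on some computed cases of the class; for further cases it may hold less often.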